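Before any number: what is actually drawn? `C[Se@@:7]([CH2:4][C:3](N1CCCC1)=[CH2:1])=[O:8]>>C[Se:7][O:8][CH2:1][C:3](N1CCCC1)=[CH2:4]` On the left, Se7 carries a methyl group, the oxygen O8 and the methylene carbon C4. C4 is joined to C3, and C3 holds the nitrogen of the pyrrolidine ring and the double bond to the methylene end C1. On the right, O8 stands on C1, Se7 keeps its methyl group and O8, and C3 holds its double bond to C4. So C1-O8 forms and C4-Se7 breaks. C3-C4 gains double-bond character, C1-C3 drops to a single bond, and Se7-O8 drops to a single bond. As drawn, from left to right, this step is a [2,3]-sigmatropic rearrangement of an allylic sulfoxide or selenoxide (the Mislow-Evans type).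

Where do the structures come from? The saddle point and the minima on both sides were optimised at B3LYP-D3(BJ)/def2-SVP in the gas phase, and every other level here is a single point on those geometries. At the saddle point the reacting atoms form a ring of five atoms. What has to be known next? How high is the barrier, and how far does that figure differ from one level to another on the same structures? And what becomes of the reaction energy?

What follows is electronic energy at B3LYP-D3(BJ)/def2-SVP in the gas phase, with each barrier counted from the reactant at its lowest located minimum, wherever nothing else is named. The question for each other level is the same: what does it do to the barrier at this saddle point? Begin with the level that differs from the geometry's own in its basis set alone. With B3LYP-D3(BJ)/def2-SVP as the reference, B3LYP-D3(BJ)/6-31G(d)//B3LYP-D3(BJ)/def2-SVP moves the barrier, counted from the reactant at its lowest located minimum, by no more than 0.4 kcal/mol, in electronic energy in the gas phase: the two values count as about the same. Now a level with another functional and another basis set. With B3LYP-D3(BJ)/def2-SVP as the reference, M06-2X/def2-TZVP//B3LYP-D3(BJ)/def2-SVP gives a barrier, counted from the reactant at its lowest located minimum, that is 8.3 kcal/mol higher, in electronic energy in the gas phase. Next, a third functional on the basis set of the geometry's own level. With B3LYP-D3(BJ)/def2-SVP as the reference, PBE0-D3(BJ)/def2-SVP//B3LYP-D3(BJ)/def2-SVP gives a barrier, counted from the reactant at its lowest located minimum, that is 3.6 kcal/mol higher, in electronic energy in the gas phase. That basis set once again, under a fourth functional. With B3LYP-D3(BJ)/def2-SVP as the reference, ωB97X-D/def2-SVP//B3LYP-D3(BJ)/def2-SVP gives a barrier, counted from the reactant at its lowest located minimum, that is 7.2 kcal/mol higher, in electronic energy in the gas phase. Then the same functional with the other basis set. With B3LYP-D3(BJ)/def2-SVP as the reference, ωB97X-D/def2-TZVP//B3LYP-D3(BJ)/def2-SVP gives a barrier, counted from the reactant at its lowest located minimum, that is 9.3 kcal/mol higher, in electronic energy in the gas phase.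

Those are differences, and a sceptic wants the figures themselves. How high does the barrier stand at each level? Level after level on the same structures (the saddle point and the minima on both sides, from B3LYP-D3(BJ)/def2-SVP), the barrier in electronic energy above the reactant at its lowest located minimum in the gas phase reads 16.4 kcal/mol at B3LYP-D3(BJ)/def2-SVP, 16.0 kcal/mol at B3LYP-D3(BJ)/6-31G(d), 24.7 kcal/mol at M06-2X/def2-TZVP, 20.0 kcal/mol at PBE0-D3(BJ)/def2-SVP, 23.6 kcal/mol at ωB97X-D/def2-SVP and 25.7 kcal/mol at ωB97X-D/def2-TZVP.

What, then, separates the two ends of the step? The calculation puts a reaction energy of -17.6 kcal/mol at B3LYP-D3(BJ)/def2-SVP in the gas phase, in electronic energy, between the reactant and the product, each at its lowest located minimum beside a reaction energy of -17.6 kcal/mol at B3LYP-D3(BJ)/6-31G(d)//B3LYP-D3(BJ)/def2-SVP in the gas phase, in electronic energy, between the reactant and the product, each at its lowest located minimum. Then come a reaction energy of -15.6 kcal/mol at M06-2X/def2-TZVP//B3LYP-D3(BJ)/def2-SVP in the gas phase, in electronic energy, between the reactant and the product, each at its lowest located minimum and a reaction energy of -16.8 kcal/mol at PBE0-D3(BJ)/def2-SVP//B3LYP-D3(BJ)/def2-SVP in the gas phase, in electronic energy, between the reactant and the product, each at its lowest located minimum. The remaining two entries are a reaction energy of -19.4 kcal/mol at ωB97X-D/def2-SVP//B3LYP-D3(BJ)/def2-SVP in the gas phase, in electronic energy, between the reactant and the product, each at its lowest located minimum and a reaction energy of -12.3 kcal/mol at ωB97X-D/def2-TZVP//B3LYP-D3(BJ)/def2-SVP in the gas phase, in electronic energy, between the reactant and the product, each at its lowest located minimum.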